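Look at the reacting atoms in `COC(=O)[C:7]#[N+:2][N-:6]C.COCC[C:9]#[CH:3]>>COCC[c:9]1[n:6](C)[n:2][c:7](C(=O)OC)[cH:3]1` and ask what sits on them. C7 carries the ester group and is bound to N2. N6 carries a methyl group, and N2 stands between C7 and N6. N2 bears the formal positive charge and N6 the formal negative one. On the other molecule, C3 is the terminal carbon with its hydrogen, and C9 carries the methoxyethyl chain. What has to happen? C7-C3 forms and N6-C9 forms. The product holds a ring of five atoms. The step drawn here, read from left to right, is a 1,3-dipolar cycloaddition of a nitrile imine to an alkyne.

How high should the climb be, judging from the structures alone? The forecaster reasoned that this dipole was reactive and that the alkyne was a fair partner. Both points should make for a low barrier in electronic energy. And what of the energy released? The forecaster argued that two pi bonds were traded for two sigma bonds. It reasoned that the high-energy dipole was consumed and that an aromatic ring was gained. The reaction energy should therefore be strongly negative.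

Now turn to the calculation. Before you meet any figure, note that unless something else is named, barriers are counted from the separated molecules and given in electronic energy, in the gas phase, at ωB97M-V/def2-TZVP//B3LYP-D3(BJ)/def2-SVP. The saddle point stands at a barrier of 8.6 kcal/mol in electronic energy above the separated molecules at ωB97M-V/def2-TZVP//B3LYP-D3(BJ)/def2-SVP in the gas phase. The blind forecast of 12.0 kcal/mol for the barrier in electronic energy above the separated molecules at ωB97M-V/def2-TZVP//B3LYP-D3(BJ)/def2-SVP in the gas phase came out 3.4 kcal/mol too high.

Is that the barrier, then? It is one of several correct numbers for the same saddle point, so go from one kind of energy to the next. Next along the way comes a barrier of 9.6 kcal/mol in electronic energy with zero-point energy above the separated molecules at ωB97M-V/def2-TZVP//B3LYP-D3(BJ)/def2-SVP in the gas phase. Then comes a barrier of 9.1 kcal/mol in enthalpy above the separated molecules at ωB97M-V/def2-TZVP//B3LYP-D3(BJ)/def2-SVP in the gas phase. What about free energy? The free energy of activation is the difference in free energy between the saddle point and the separated molecules, the quantity that enters the rate of the step. The calculation has a barrier of 23.1 kcal/mol in free energy (harmonic, 1 atm) above the separated molecules at ωB97M-V/def2-TZVP//B3LYP-D3(BJ)/def2-SVP in the gas phase. The low modes come next, with a barrier of 23.5 kcal/mol in free energy (low modes after Grimme, 1 atm) above the separated molecules at ωB97M-V/def2-TZVP//B3LYP-D3(BJ)/def2-SVP in the gas phase. The standard state is the final setting, giving a barrier of 21.2 kcal/mol in free energy (harmonic, 1 M) above the separated molecules at ωB97M-V/def2-TZVP//B3LYP-D3(BJ)/def2-SVP in the gas phase and a barrier of 21.6 kcal/mol in free energy (low modes after Grimme, 1 M) above the separated molecules at ωB97M-V/def2-TZVP//B3LYP-D3(BJ)/def2-SVP in the gas phase.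

What do other levels say? Level after level on the same structures (the saddle point and the minima on both sides, from B3LYP-D3(BJ)/def2-SVP), the barrier in electronic energy above the separated molecules in the gas phase reads 2.0 kcal/mol at B3LYP-D3(BJ)/def2-SVP, 6.7 kcal/mol at PBE0-D3(BJ)/def2-TZVP, 10.1 kcal/mol at ωB97X-D/def2-TZVP and 8.6 kcal/mol at ωB97M-V/def2-TZVP. Take them one at a time: with B3LYP-D3(BJ)/def2-SVP as the reference, PBE0-D3(BJ)/def2-TZVP//B3LYP-D3(BJ)/def2-SVP gives a barrier, counted from the separated molecules, that is 4.7 kcal/mol higher, in electronic energy in the gas phase. Likewise, with B3LYP-D3(BJ)/def2-SVP as the reference, ωB97X-D/def2-TZVP//B3LYP-D3(BJ)/def2-SVP gives a barrier, counted from the separated molecules, that is 8.1 kcal/mol higher, in electronic energy in the gas phase.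

What does a continuum solvent do to the barrier? At B3LYP-D3(BJ)/def2-SVP, in electronic energy, a conductor-like polarizable continuum model of acetonitrile in place of the gas phase raises the barrier, counted from the separated molecules, by 2.8 kcal/mol, and at B3LYP-D3(BJ)/def2-SVP, in electronic energy, the SMD (solvation model based on density) continuum model of acetonitrile in place of the gas phase raises the barrier, counted from the separated molecules, by 2.6 kcal/mol. Turn to the other solvent: at B3LYP-D3(BJ)/def2-SVP, in electronic energy, a conductor-like polarizable continuum model of toluene in place of the gas phase raises the barrier, counted from the separated molecules, by 1.6 kcal/mol, and at B3LYP-D3(BJ)/def2-SVP, in electronic energy, the SMD (solvation model based on density) continuum model of toluene in place of the gas phase raises the barrier, counted from the separated molecules, by 1.6 kcal/mol.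

Where does the step lead? The path ends on a reaction energy of -112.2 kcal/mol in electronic energy between the minima at the two ends of the path at ωB97M-V/def2-TZVP//B3LYP-D3(BJ)/def2-SVP in the gas phase. The same path gives a reaction energy of -108.1 kcal/mol in electronic energy between the minima at the two ends of the path at B3LYP-D3(BJ)/def2-SVP in the gas phase. The step also has a reaction energy of -117.1 kcal/mol in electronic energy between the separate, relaxed molecules of the two sides at ωB97M-V/def2-TZVP//B3LYP-D3(BJ)/def2-SVP in the gas phase. The blind forecast of -76.0 kcal/mol for the reaction energy in electronic energy between the separate, relaxed molecules of the two sides at ωB97M-V/def2-TZVP//B3LYP-D3(BJ)/def2-SVP in the gas phase came out 41.1 kcal/mol too high.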